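Start with what the forecaster could see, and what it could not. It had the drawn structures, the bonds that change, the level and the medium, and it had no number from the calculation. The reaction as drawn is this: `C[NH:3][NH:7][CH3:4].CN[CH:9]=[O:8]>>[NH:7]=[CH2:4].CN[CH:9]([OH:8])[NH:3]C`. Partner A is `CN[CH:9]=[O:8]`, which bears O8 and C9, and partner B is `C[NH:3][NH:7][CH3:4]`, which bears N3, C4, H4 and N7.

What can you read off the drawing? Two bonds form, N3-C9 and H4-O8, and two break, C4-H4 and N7-N3. C9-O8 drops to a single bond and C4-N7 rises to a double bond. The reacting atoms close a ring of six atoms at the transition state: N3, N7, C4, H4, O8 and C9.

So how hard would this step be? The forecaster judged N7-N3 to be a weak bond. The forecaster thought that the new carbon-nitrogen double bond would make its cleavage easier. It reasoned that the amide nitrogen lone pair would lower the electrophilicity of C9. It argued that breaking C4-H4 on a methyl group would be costly. It assumed that a product with two nitrogens and a hydroxyl on one carbon would not be especially stable. The forecaster reasoned that a six-membered hydrogen transfer that also makes and breaks heavy-atom bonds would carry a costly barrier.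

And the geometry? The forecaster reasoned that N3-C9 would still be long at the transition state, since the carbonyl carbon should resist addition. It expected N7-N3 to be well stretched from its normal length. The forecaster pictured both heavy-atom changes as midway with the hydrogen in flight. It concluded that the transition state would be central.

Now you turn to the calculation. Fix the convention for the energies: barriers are counted from the complex of the two partners; unless something else is named they are given in electronic energy, in the gas phase, at B3LYP-D3(BJ)/def2-SVP. How high is the climb? The calculation gives a 67.6 kcal/mol barrier in electronic energy above the complex of the two partners at B3LYP-D3(BJ)/def2-SVP in the gas phase. The blind forecast of 49.0 kcal/mol for the barrier in electronic energy above the complex of the two partners at B3LYP-D3(BJ)/def2-SVP in the gas phase lies 18.6 kcal/mol under the calculated value. For the path as a whole, next comes a reaction energy of 8.5 kcal/mol in electronic energy between the minima at the two ends of the path at B3LYP-D3(BJ)/def2-SVP in the gas phase.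

Take the new heavy-atom bond now. The path has N3-C9 measuring 1.45 Å at the product end of the path, and the optimised saddle point has N3-C9 measuring 1.53 Å at the transition state. The forecast of 1.95 Å for N3-C9 is 0.42 Å longer than the calculated value.

Then take the breaking heavy-atom bond. Here you find N7-N3 measuring 1.41 Å at the reactant end of the path, and next N7-N3 measuring 1.83 Å at the transition state. The forecast of 1.85 Å for N7-N3 is 0.02 Å longer than the calculated value and counts as a hit.

Where is H4, the atom passing from C4 to O8? The saddle point holds it with C4-H4 measuring 1.34 Å and H4-O8 measuring 1.28 Å. What moves in the imaginary motion of this structure? You are looking at a single imaginary frequency of 1496i cm-1. Of the stretching of the four forming and breaking bonds in the imaginary mode, H4-O8 makes up 50%, and of the stretching of the four forming and breaking bonds in the imaginary mode, C4-H4 makes up 48%. For the heavy atoms, of the stretching of the four forming and breaking bonds in the imaginary mode, N7-N3 makes up 1%, and of the stretching of the four forming and breaking bonds in the imaginary mode, N3-C9 makes up 0%.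

How far has each bond come? You need a yardstick for that: the charges are IAO charges and the bond orders are of Wiberg's kind, in the IAO basis. The two bonds that change order stand at a bond order of 1.16 for C9-O8 at the transition state and a bond order of 1.27 for C4-N7. At O8 you read a charge of -0.48 e on O8 at the reactant end of the path and a charge of -0.60 e on O8 at the transition state. At H4 you read a charge of 0.09 e on H4 at the reactant end of the path and a charge of 0.25 e on H4 at the transition state.

What of the course of the path? In the calculation, the path has a single stage, and along the path N7-N3 lags behind N3-C9. Along the path C4-H4 and N7-N3 change together.

Now go through the bonds one by one. N3-C9 stands at 85% of its change in bond order at the transition state, while N7-N3 stands at 41% of its change in bond order. So N3-C9 is further along than the midway point that the forecaster pictured. C4-H4 stands at 48% of its change in bond order, and H4-O8 stands at 46% of its change in bond order. On average the four forming and breaking bonds stand at 55% of their change in bond order, with a synchronicity of 0.82 at the transition state. The blind forecast that the transition state would be central holds: the saddle point is central.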